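What the forecaster could see were the drawn structures, the bonds that change, the level and the medium. What it could not see was any number of the calculation. The step as drawn is `NC[C@H]1C[C@H](O[C@H]2O[C@H](CN)[C@@H](O)[C@H](O)[C@H]2N)[C@@H](N)CC[N@+:6]1([CH2:9][CH:5]=[CH2:8])[O-:2]>>[CH2:9]=[CH:5][CH2:8][O:2][N:6]1[C@H](C[C@@H]([C@H](CC1)N)O[C@H]1O[C@H](CN)[C@H]([C@@H]([C@H]1N)O)O)CN`. As drawn, the step is a [2,3]-sigmatropic shift of an N-allyl amine oxide.

The amine oxide sits in a seven-membered ring, which also bears an aminomethyl group and an oxygen link to a second ring with amino and hydroxyl groups. In the reactant N6 carries a formal positive charge and O2 a formal negative charge. C9 joins N6 to the allyl unit, and C5-C8 is the double bond of that unit. Between the two drawn structures C8-O2 forms, C9-N6 breaks, C8-C5 falls to a single bond and C5-C9 becomes double.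

The forecaster reasoned that loss of the charge separation in the nitrogen-oxygen unit should make the step clearly exothermic. It expected this to favour an early transition state and to pull the barrier down. The forecaster argued for a counterweight from weak contacts, which should hold the oxide oxygen in the reactant. These contacts would come from the nearby aminomethyl group. They should stabilise the concentrated charge on O2 and should weaken with its delocalisation toward the transition state. For that reason the forecaster expected a barrier somewhat above that of a simple amine oxide. The forecaster judged C9-N6 a weak bond that should stretch substantially. It expected the early character to leave the forming C8-O2 long.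

The structures and energies stem from OrbMol v2, which is a neural network potential. Barriers count from the path's first minimum, as gas-phase electronic energy. This step has a barrier that comes to 22.1 kcal/mol. The blind guess of 20.0 kcal/mol for the barrier lies 2.1 kcal/mol under the calculated value. The calculation also assigns the step a reaction energy that comes to -12.2 kcal/mol between the two end minima. The path began from one starting conformer.

The geometry of the saddle point comes next. The bond orders are Wiberg's, by GFN2-xTB. The optimised structure shows a C8-O2 bond order of 0.41 in the transition structure beside a C9-N6 bond order of 0.35. Within the allyl unit it shows a C5-C9 bond order of 1.47 and a C8-C5 bond order of 1.45.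

Now the distances, beginning with the bond that breaks. The reactant has C9-N6 measuring 1.51 Å at the reactant end of the path. The saddle point has C9-N6 of length 2.03 Å at the saddle. The forecast of 2.00 Å for C9-N6 is 0.03 Å shorter than the calculated value. For the bond that forms, the product has a C8-O2 distance of 1.43 Å at the end of the path. The saddle point shows C8-O2 of length 1.99 Å at the saddle. The guess of 2.10 Å for C8-O2 is 0.11 Å longer than the calculated value. The potential approximates ωB97M-V in def2-TZVPD. A correction fitted to DFT on related steps lowered the energy of the saddle point by three tenths of a kcal/mol.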